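A: Start with the drawn molecule, `O=[C:2]1[CH2:4][C@@:7](c2cccnc2)(C(F)(F)F)[O:5]1`. It is a lactone with a four-membered ring. C7 carries two groups, a pyridine ring and a trifluoromethyl group, and it is also bonded to the ring oxygen O5 and to the methylene carbon C4. C2 carries the carbonyl oxygen and links C4 to O5.

B: Which bonds can go?

A: Each of the two paths takes out a pair of opposite ring bonds. Loss of carbon dioxide is `O=[C:2]1[CH2:4][C@@:7](c2cccnc2)(C(F)(F)F)[O:5]1>>O=[C:2]=[O:5].FC(F)(F)[C:7](c1cccnc1)=[CH2:4]`. Here C4-C2 and C7-O5 break, while C4-C7 rises to a double bond and O5-C2 rises to a double bond. The alkene `[CH2:4]=[C:7](c1cccnc1)C(F)(F)F` keeps both groups on C7.

B: And the other way out of the ring?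

A: Loss of a ketene is `O=[C:2]1[CH2:4][C@@:7](c2cccnc2)(C(F)(F)F)[O:5]1>>O=[C:2]=[CH2:4].FC(F)(F)[C:7](c1cccnc1)=[O:5]`. Here C4-C7 and O5-C2 break, while C4-C2 rises to a double bond and C7-O5 rises to a double bond. The ketene is `C=C=O`, and the ketone `[O:5]=[C:7](c1cccnc1)C(F)(F)F` keeps both groups on C7.

B: What would someone guess from these structures alone, before any calculation?

A: The forecaster reasoned that the exceptional stability of carbon dioxide would already be felt at the transition state. It thought that the alkene would gain conjugation with the pyridine ring. The forecaster argued that the ketene path would fight the thermodynamics. It judged that ketene would be a high-energy fragment and that the trifluoromethyl ketone would be a destabilized carbonyl. It reasoned that the charge distribution in the ketene transition state would be the poorer one. The forecaster expected that loss of carbon dioxide would have the lower barrier. It guessed a size for the gap between the two barriers as well. Unless something else is named, an energy here is an electronic energy at ωB97M-V/def2-TZVP on geometries from B3LYP-D3(BJ)/def2-SVP in the gas phase, and a barrier is counted from the reactant at its lowest located minimum. The blind forecast that the loss of carbon dioxide path would have the lower barrier holds: the barrier in electronic energy above the reactant at its lowest located minimum at ωB97M-V/def2-TZVP//B3LYP-D3(BJ)/def2-SVP in the gas phase on the loss of carbon dioxide path, 45.0 kcal/mol, is lower than that on the loss of a ketene path, 58.5 kcal/mol.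

B: And the size of the gap?

A: The blind forecast of 12.0 kcal/mol for the gap by which the loss of carbon dioxide path would lie below the other, both barriers taken in electronic energy above the reactant at its lowest located minimum at ωB97M-V/def2-TZVP//B3LYP-D3(BJ)/def2-SVP in the gas phase, came out 1.5 kcal/mol too small, which counts as a hit.

B: Now the bonds themselves, one path at a time. What yardstick do we use for them?

A: By bond order is meant the Wiberg bond order in the IAO basis, at B3LYP-D3(BJ)/def2-SVP.

B: Take the pair C4-C2 and C7-O5.

A: C4-C2 has made 40% of its change in bond order at the transition state of the loss of carbon dioxide path, while C7-O5 has made 79% of its change in bond order.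

B: And the pair C4-C7 and O5-C2 on the other path?

A: C4-C7 has made 62% of its change in bond order at the transition state of the loss of a ketene path, and O5-C2 has made 63% of its change in bond order.

B: Where does the fork stand, with both paths followed to their saddle points?

A: The loss of carbon dioxide path is favoured over the loss of a ketene path, of the paths computed, and the barrier in electronic energy above the reactant at its lowest located minimum at ωB97M-V/def2-TZVP//B3LYP-D3(BJ)/def2-SVP in the gas phase of the loss of a ketene path lies 13.5 kcal/mol above that of the loss of carbon dioxide path.

B: What sets the two transition states apart? Begin with the mean progress of the breaking bonds.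

A: The mean share of their change in bond order that the two breaking bonds have made at the transition state of the loss of carbon dioxide path, 60%, and that at the transition state of the loss of a ketene path, 62%, are about the same.

B: Then how evenly does each path share the work between its two bonds?

A: The synchronicity at the transition state of the loss of a ketene path, 1.00, is larger than that at the transition state of the loss of carbon dioxide path, 0.68. Within each pair, at the transition state of the loss of carbon dioxide path, C4-C2 is less advanced than C7-O5, and O5-C2 and C4-C7 are about equally far along at the transition state of the loss of a ketene path.

B: Where does each saddle point lie between the ring and the fragments?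

A: The transition state of the loss of carbon dioxide path is central, and the transition state of the loss of a ketene path is late.

B: What about the two product sides, once the fragments have separated?

A: The reaction energy in electronic energy between the separate, relaxed molecules of the two sides at ωB97M-V/def2-TZVP//B3LYP-D3(BJ)/def2-SVP in the gas phase on the loss of a ketene path, 32.3 kcal/mol, is higher than that on the loss of carbon dioxide path, -9.6 kcal/mol.

B: One last look, at the level that supplied the geometries.

A: The barrier in electronic energy above the reactant at its lowest located minimum at B3LYP-D3(BJ)/def2-SVP in the gas phase on the loss of carbon dioxide path, 38.2 kcal/mol, is lower than that on the loss of a ketene path, 53.3 kcal/mol.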